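`[NH2:2][CH2:6][CH2:4][CH:7]=[CH2:8]`

Six atoms make up the ring in which the bonds change at the saddle point: H2, N2, C6, C4, C7 and C8. All of them belong to one molecule, the open-chain amine `C=CCCN`, written with labels as `[NH2:2][CH2:6][CH2:4][CH:7]=[CH2:8]`. The nitrogen N2 sits at one end of the chain and carries H2. The double bond between C7 and C8 sits at the other end, and the two methylene carbons C6 and C4 lie between them.

Going round the ring, the changes can be read straight off the drawn structures. H2 leaves the nitrogen: N2-H2 breaks. It lands on the end carbon of the alkene: C8-H2 forms. In the middle of the chain C6-C4 breaks, and the molecule comes apart into two. On the nitrogen side C6-N2 rises to a double bond, which gives `C=N`. On the carbon side C7-C4 rises to a double bond while C8-C7 drops to a single bond, which gives `C=CC`. The whole step is `[NH2:2][CH2:6][CH2:4][CH:7]=[CH2:8]>>[NH:2]=[CH2:6].[CH3:8][CH:7]=[CH2:4]`.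

One molecule goes in and two come out, with one new bond to pay for two that break. How high is the barrier for this step? How much energy separates the two ends of the path? And how much does each answer move when the same structures are handed to another level?

A word on bookkeeping comes ahead of the energies: barriers are counted from the minimum at the reactant end of the path; unless something else is named they are given in electronic energy, in the gas phase, at B3LYP-D3(BJ)/def2-SVP.

At the level of the geometries themselves, the climb comes out as a 46.3 kcal/mol barrier in electronic energy above the minimum at the reactant end of the path at B3LYP-D3(BJ)/def2-SVP in the gas phase. For the two ends of the path, the same level has a reaction energy in electronic energy between the minima at the two ends of the path at B3LYP-D3(BJ)/def2-SVP in the gas phase that comes to 18.9 kcal/mol.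

The nearest neighbour by name comes next. There the saddle point stands at a 47.4 kcal/mol barrier in electronic energy above the minimum at the reactant end of the path at B3LYP/def2-SVP//B3LYP-D3(BJ)/def2-SVP in the gas phase. Between these two neighbours, at B3LYP-D3(BJ)/def2-SVP, in electronic energy, the D3(BJ) dispersion term lowers the barrier, counted from the minimum at the reactant end of the path, by 1.1 kcal/mol. The fragmentation then shows a reaction energy in electronic energy between the minima at the two ends of the path at B3LYP/def2-SVP//B3LYP-D3(BJ)/def2-SVP in the gas phase that comes to 17.1 kcal/mol.

Next come the two levels with the triple-zeta basis set. The calculation finds a 52.5 kcal/mol barrier in electronic energy above the minimum at the reactant end of the path at M06-2X/def2-TZVP//B3LYP-D3(BJ)/def2-SVP in the gas phase. Set against the starting level, going from B3LYP-D3(BJ)/def2-SVP to M06-2X/def2-TZVP//B3LYP-D3(BJ)/def2-SVP, in electronic energy in the gas phase, raises the barrier, counted from the minimum at the reactant end of the path, by 6.2 kcal/mol. For the fragmentation this level returns a reaction energy in electronic energy between the minima at the two ends of the path at M06-2X/def2-TZVP//B3LYP-D3(BJ)/def2-SVP in the gas phase that comes to 20.7 kcal/mol.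

What does the remaining level make of the same step? Its answer for the two ends of the path is a reaction energy in electronic energy between the minima at the two ends of the path at ωB97M-V/def2-TZVP//B3LYP-D3(BJ)/def2-SVP in the gas phase that comes to 19.7 kcal/mol. For the climb it has a 53.9 kcal/mol barrier in electronic energy above the minimum at the reactant end of the path at ωB97M-V/def2-TZVP//B3LYP-D3(BJ)/def2-SVP in the gas phase. Against the level of the geometries, going from B3LYP-D3(BJ)/def2-SVP to ωB97M-V/def2-TZVP//B3LYP-D3(BJ)/def2-SVP, in electronic energy in the gas phase, raises the barrier, counted from the minimum at the reactant end of the path, by 7.6 kcal/mol.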